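In `c1ccc([C:8]([O:4][CH2:9][CH:1]=[CH2:2])=[S:6])nc1>>c1ccc([C:8](=[O:4])[S:6][CH2:2][CH:1]=[CH2:9])nc1`, carbon C8 of the reactant carries three groups: a pyridine ring, attached through the ring carbon next to the nitrogen; a doubly bonded sulfur, S6; and a singly bonded oxygen, O4. O4 bears an unsubstituted allyl group, made up of the methylene carbon C9, then C1 with its one hydrogen, then the terminal methylene carbon C2, which is double-bonded to C1. In the drawing, S6 and C2 are the ends of a chain that runs through C8, O4, C9 and C1.

The step drawn here, read from left to right, is a concerted [3,3] rearrangement of an O-allylic thiono compound to the S-allylic thiolo compound.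

Between S6 and C2 a new bond forms, and O4-C9 breaks. At the saddle point the reacting atoms form a ring of six atoms, in a chair shape. C8-O4 rises to a double bond and S6-C8 drops to a single bond; C9-C1 rises to a double bond and C1-C2 drops to a single bond. In the product `[CH2:9]=[CH:1][CH2:2][S:6][C:8](=[O:4])c1ccccn1`, C8 bears a carbonyl oxygen, S6 links C8 to the allyl group through C2, and C9 is the new terminal methylene carbon.

In this class one molecule passes through the saddle point; its barriers here are measured from the reactant at its lowest located minimum, at B3LYP-D3(BJ)/def2-SVP, on that level's own geometries and harmonic frequencies, the gas ideal at 1 atm, 298.15 K. From electronic to Gibbs free energy a barrier adds three changes: zero-point energy, thermal enthalpy, and entropy times minus the temperature. In free energy the barrier of this step reads 27.8 kcal/mol, in electronic energy 28.1 kcal/mol: they differ by the correction, -0.3 kcal/mol. Over 236 counted steps of the class: a median correction of -0.9 kcal/mol, -1.6 kcal/mol to -0.1 kcal/mol for four in five; this step's correction lies inside that range. To estimate a further step of this class, take 0.9 kcal/mol off its electronic barrier and expect to be within 0.8 kcal/mol, as for at least four in five counted steps. The rule's answer for this step is 27.2 kcal/mol, the calculated barrier 27.8 kcal/mol; they part by 0.6 kcal/mol: inside the margin.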